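The question is how high the barrier of the step below is, how long its two changing bonds are at the transition state, and how far along that transition state stands.

The forecaster could see the structures, the bonds that change, the level and the medium, and it could see no number from the calculation. The step as drawn is `Brc1ccc(/[CH:7]=[CH:3]\[O:5][CH2:9][C:2]#[CH:8])cc1>>Brc1ccc([C@@H:7]([CH:8]=[C:2]=[CH2:9])[CH:3]=[O:5])cc1`. In the reactant, O5 is bonded to C3 and to C9. C3 is double-bonded to C7, and C7 bears the bromophenyl ring. C9 is a methylene carbon joined to C2, and a triple bond links C2 to the terminal carbon C8. In the product, C3 is an aldehyde carbon, C7 holds the bromophenyl ring, C3 and C8, and C8, C2 and C9 make up an allene. As drawn, C7-C8 forms and O5-C9 breaks. C3-O5 rises to a double bond, C7-C3 drops to a single bond, C9-C2 rises to a double bond and C2-C8 drops to a double bond. At the transition state the reacting atoms C7, C3, O5, C9, C2 and C8 form a ring of six atoms. The step drawn here, read from left to right, is a propargyl Claisen-type [3,3]-sigmatropic rearrangement to an allene.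

The forecaster thought that the donor oxygen would help the carbon-oxygen bond loosen. The forecaster expected the alkyne at C8 to be a somewhat poorer acceptor than an alkene. The forming bond should then be long, and the barrier should be a little higher than for a plain allyl vinyl ether. The conjugation of the bromophenyl ring would be largely given up at C7, but the forecaster reasoned that the penalty would be moderate. The forecaster reasoned that the strong carbonyl of the product would make the step clearly exothermic and keep the transition state from being late. The forecaster inferred a value for the barrier and for each of the two lengths, and it judged that the transition state would be central.

The calculation comes next, beginning with the geometry. Its saddle point has a single imaginary frequency of 409i cm-1, and the path has a single stage. The breaking bond starts out with O5-C9 at 1.42 Å at the reactant end of the path. The optimised saddle point has O5-C9 at 1.92 Å at the transition state; the forecast of 1.95 Å for O5-C9 is 0.03 Å longer than the calculated value and counts as a hit. The new bond ends up with C7-C8 at 1.52 Å at the product end of the path. The saddle point holds its two ends with C7-C8 at 2.36 Å at the transition state. The forecast of 2.25 Å for C7-C8 is 0.11 Å shorter than the calculated value and counts as a hit.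

How high is the step, then? Energies are given in electronic energy with zero-point energy at ωB97X-D/def2-TZVP//B3LYP-D3(BJ)/def2-SVP in the gas phase, unless something else is named, and a barrier is counted from the reactant at its lowest located minimum. Between the two ends the calculation places a reaction energy in electronic energy with zero-point energy between the separate, relaxed molecules of the two sides at ωB97X-D/def2-TZVP//B3LYP-D3(BJ)/def2-SVP in the gas phase that comes to -21.5 kcal/mol. On the geometries optimised at B3LYP-D3(BJ)/def2-SVP, the saddle point's and those of the minima on both sides, the barrier in electronic energy with zero-point energy above the reactant at its lowest located minimum in the gas phase comes to 25.8 kcal/mol at B3LYP-D3(BJ)/def2-SVP, 27.9 kcal/mol at B3LYP/6-31G(d), 31.8 kcal/mol at M06-2X/6-31G(d), 28.6 kcal/mol at PBE0-D3(BJ)/def2-SVP and 32.0 kcal/mol at ωB97X-D/def2-TZVP. The blind forecast of 30.0 kcal/mol for the barrier in electronic energy with zero-point energy above the reactant at its lowest located minimum at ωB97X-D/def2-TZVP//B3LYP-D3(BJ)/def2-SVP in the gas phase lies 2.0 kcal/mol under the calculated value and counts as a hit.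

What does a continuum medium do to the climb? Going from the gas phase to the SMD (solvation model based on density) continuum model of acetonitrile at B3LYP-D3(BJ)/def2-SVP, in electronic energy, moves the barrier, counted from the reactant at its lowest located minimum, by 0.7 kcal/mol, which counts as about the same. Going from the gas phase to the SMD (solvation model based on density) continuum model of toluene at B3LYP-D3(BJ)/def2-SVP, in electronic energy, moves the barrier, counted from the reactant at its lowest located minimum, by 0.3 kcal/mol, which counts as about the same.

How far along does the saddle point stand? Charges are IAO charges and bond orders are Wiberg bond orders in the IAO basis, at B3LYP-D3(BJ)/def2-SVP. The two drawn bonds carry a C7-C8 bond order of 0.25 at the transition state and an O5-C9 bond order of 0.43. On the side of the former enol ether the structure has a C3-O5 bond order of 1.40 and a C7-C3 bond order of 1.44. On the side of the former alkyne it has a C9-C2 bond order of 1.40 and a C2-C8 bond order of 2.48. The oxygen end of the breaking bond shows a charge of -0.32 e on O5 at the reactant end of the path against a charge of -0.41 e on O5 at the transition state. Its carbon end shows a charge of -0.05 e on C9 at the reactant end of the path against a charge of -0.14 e on C9 at the transition state. In terms of progress, C7-C8 has made 26% of its change in bond order, and O5-C9 has made 54% of its change in bond order. The two forming and breaking bonds have made 40% of their change in bond order on average. The blind forecast that the transition state would be central does not hold: the transition state is early.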